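`CNC(=O)[C@H:6]([CH3:9])[O:2][C:5](SC)=[S:8]`

The question is which molecules stand on each side of this step and which bonds between its named atoms are new or gone. C6 carries a hydrogen, the carbonyl carbon of a methylamide group, the methyl carbon C9 and O2, and it is a stereocentre as drawn. O2 links C6 to C5, and C5 bears the thiocarbonyl sulfur S8 and a methylthio group. The step as drawn is `CNC(=O)[C@H:6]([CH3:9])[O:2][C:5](SC)=[S:8]>>CNC(=O)[CH:6]=[CH2:9].CS[C:5](=[O:2])[SH:8]`. The step drawn here, read from left to right, is a Chugaev elimination. The one reactant, `CNC(=O)[C@H:6]([CH3:9])[O:2][C:5](=[S:8])SC`, is a dithiocarbonate ester, with H9 as one of the three hydrogens on C9. The product side holds two molecules. The first, `[CH2:9]=[CH:6]C(=O)NC`, is the methylamide of acrylic acid, with C6 and C9 as its alkene carbons. The second, `CS[C:5](=[O:2])[SH:8]`, has C5 bonded to O2 as a carbonyl oxygen, to the methylthio group and to the thiol sulfur S8. The new bond H9-S8 forms as H9 passes from C9 to S8, and H9-C9 breaks. C6-O2 breaks, which parts the two product molecules. C9-C6 rises to a double bond, O2-C5 rises to a double bond, and C5-S8 drops to a single bond. Electronic energies in the gas phase are used throughout; the two levels differ in how the energy is computed, not in the structures: the geometries are those of B3LYP-D3(BJ)/def2-SVP; reaction energies are differences between the separate, relaxed molecules of the two sides. At B3LYP-D3(BJ)/def2-SVP this step's reaction energy is 17.1 kcal/mol; at B3LYP-D3(BJ)/def2-TZVP it is 11.2 kcal/mol; that is a shift of -5.9 kcal/mol. Within the class, over 148 counted steps, the same change of level shifts the reaction energy by -5.9 kcal/mol in the median, by -7.3 kcal/mol to -5.0 kcal/mol in eight of ten; among those counted, this step lies inside that span. For a further step in this class, the estimate of the reaction energy at B3LYP-D3(BJ)/def2-TZVP is the value at B3LYP-D3(BJ)/def2-SVP less 5.9 kcal/mol; 1.4 kcal/mol is the margin, that span's farthest reach from its median; the margin tells how well the one level can stand in for the other in this class, not how accurate either is. On this step 17.1 kcal/mol less 5.9 kcal/mol gives 11.2 kcal/mol, which is the value computed at B3LYP-D3(BJ)/def2-TZVP to the tenth.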